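I start with what is drawn. The reactant is `[H]/N=C/C1OC(C)O1`, with labels `[H]/N=C/C1[O:1][CH:6]([CH3:9])[O:8]1`. C6 sits in a four-membered ring between two oxygens, O1 and O8. It also carries one hydrogen, H6, and a methyl group whose carbon is C9. The other ring carbon bears the imine group, and nothing on that side is labelled as reacting.

Now the products: `[H]/N=C/C1[O:8][C-:6]=[O+:1]1` and methane, `[CH4:9]`. The ring survives. C6 is left with two neighbours only, O1 and O8, and is drawn with a negative charge next to a positive oxygen. So I can list the changes. C6-H6 breaks. C6-C9 breaks. C9-H6 forms. H6 ends up on the methyl carbon, and the two leave as one molecule. C6, H6 and C9 make a three-membered ring at the transition state.

What would one say from the structures alone? A forecaster reasoned that two bonds are given up for only one new bond. It thought that a three-centre arrangement should be poorly stabilised, so the barrier was expected to be very high. The forecaster pictured the light hydrogen moving at the start, with C6-H6 expected to change before C9-H6. The forecaster argued that the methyl carbon would depart only once H6 was bound to it, so the path should run in two stages through one transition state. The forecaster judged that the transition state should look like the products and should therefore be late.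

Now I walk the path. I need conventions before anything else. For the energies, what follows is electronic energy at B3LYP-D3(BJ)/def2-SVP in the gas phase wherever nothing else is named, with each barrier counted from the minimum at the reactant end of the path. For the bonds, by bond order is meant the Wiberg bond order in the IAO basis.

I go straight to the top of the climb and look at the triangle of C6, H6 and C9. There, 37% into the stretch of the path in which the bonds change, the electronic energy at B3LYP-D3(BJ)/def2-SVP in the gas phase stands at 85.5 kcal/mol above the minimum at the reactant end of the path; C9-H6 is 1.63 Å long (bond order 0.16), C6-H6 is 1.13 Å long (0.76), C6-C9 is 2.24 Å long (0.64). As for the location of the saddle point, the transition state lies at 37% of the stretch of the path in which the bonds change. On position: the blind forecast that the transition state would be late does not hold: judged by how far the bond changes have come, the transition state is early.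

How do the two breaking bonds compare there? In the calculation, at the transition state, C6-H6 is less advanced than C6-C9. Set against the new bond, at the transition state, C6-C9 is further along than C9-H6. So the forecast that the methyl carbon would depart only once H6 was bound to it does not hold.

Next I ask about the height. The top of the path corresponds to an 85.5 kcal/mol barrier in electronic energy above the minimum at the reactant end of the path at B3LYP-D3(BJ)/def2-SVP in the gas phase. A single-point energy on the same geometry yields a 90.3 kcal/mol barrier in electronic energy above the minimum at the reactant end of the path at ωB97M-V/def2-TZVP//B3LYP-D3(BJ)/def2-SVP in the gas phase. The blind forecast of 90.0 kcal/mol for the barrier in electronic energy above the minimum at the reactant end of the path at B3LYP-D3(BJ)/def2-SVP in the gas phase came out 4.5 kcal/mol too high.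

Past the top, I want to see where H6 sits and how methane stands relative to C6. I pick a point on the product side: 74% into the stretch of the path in which the bonds change, the electronic energy at B3LYP-D3(BJ)/def2-SVP in the gas phase stands at 56.3 kcal/mol above the minimum at the reactant end of the path; C9-H6 is 1.09 Å long (bond order 0.83), C6-H6 is 1.67 Å long (0.13), C6-C9 is 2.52 Å long (0.13).

Then the sequence. I take the midpoints one by one. For the carbon-carbon bond, C6-C9 reaches half of its change at 44% of the stretch of the path in which the bonds change. For the old bond to hydrogen, C6-H6 reaches half of its change at 48% of that stretch. For the new one, C9-H6 reaches half of its change at 49% of that stretch. Turning to the two bonds to H6: the blind forecast that C6-H6 would change before C9-H6 along the path stays open: the calculation does not settle it.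

That leaves the shape of the path as a whole. The forecast that the path would run in two stages does not hold: the path has a single stage.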